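`[H]/N=[C:8](/[NH2:6])[NH:3][C:2]#N`

A: Four atoms make the ring in which the bonds change at the saddle point: N6, C8, N3 and C2. The step as drawn is `[H]/N=[C:8](/[NH2:6])[NH:3][C:2]#N>>N=[C:8]=[NH:3].N#[C:2][NH2:6]`.

B: Read it off the structures for me. What moves?

A: The amino nitrogen N6 starts on C8 and ends on C2, the carbon of the cyano group. So N6-C2 forms, C8-N6 breaks and N3-C2 breaks. N3-C8 rises to a double bond. One molecule goes in and two come out.

B: Does a hydrogen change place?

A: As drawn, none does: N6 carries two hydrogens on both sides of the arrow, and N3 carries one.

B: Where was this saddle point located?

A: It was optimised at B3LYP-D3(BJ)/def2-SVP in gas phase, and so were the minima on both sides of it. Every other level here is a single point on those structures.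

B: Then three things are open. What does a change of level do to the barrier? How high is the barrier at each level? How far apart do the two ends of the path lie?

A: One convention comes first: barriers are counted from the minimum at the reactant end of the path; unless something else is named they are given in electronic energy, in the gas phase, at B3LYP-D3(BJ)/def2-SVP.

B: Start with the shift. What does going to ωB97M-V/def2-TZVP do?

A: In electronic energy in the gas phase, the change from B3LYP-D3(BJ)/def2-SVP to ωB97M-V/def2-TZVP//B3LYP-D3(BJ)/def2-SVP moves the barrier, counted from the minimum at the reactant end of the path, by 0.3 kcal/mol, which counts as about the same.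

B: Now the barriers themselves, level by level.

A: With the saddle point and the minima on both sides kept as optimised at B3LYP-D3(BJ)/def2-SVP, the barrier in electronic energy above the minimum at the reactant end of the path in the gas phase comes to 64.9 kcal/mol at B3LYP-D3(BJ)/def2-SVP, 65.9 kcal/mol at M06-2X/def2-TZVP and 64.6 kcal/mol at ωB97M-V/def2-TZVP.

B: Last question, then: what separates the minima at the two ends, one molecule on one side and two on the other?

A: The calculation starts from a 13.5 kcal/mol reaction energy in electronic energy between the minima at the two ends of the path at B3LYP-D3(BJ)/def2-SVP in the gas phase. Next comes a 12.7 kcal/mol reaction energy in electronic energy between the minima at the two ends of the path at M06-2X/def2-TZVP//B3LYP-D3(BJ)/def2-SVP in the gas phase. The remaining single point brings a 12.9 kcal/mol reaction energy in electronic energy between the minima at the two ends of the path at ωB97M-V/def2-TZVP//B3LYP-D3(BJ)/def2-SVP in the gas phase.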